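Take the two molecules as drawn and start with what sits on the reacting atoms. In `C/[N:9]=[CH:1]/C` the carbon C1 carries a methyl group and a hydrogen, and the nitrogen N9, its partner in the double bond, carries a methyl group. In `N/[CH:8]=[CH:4]\N` the two carbons of the double bond, C4 and C8, each carry an amino group and a hydrogen. Now put them side by side: `C/[N:9]=[CH:1]/C.N/[CH:8]=[CH:4]\N>>C[N:9]1[CH:8](N)[CH:4](N)[CH:1]1C`.

What changes? Read it off atom by atom. C1-C4 is a new bond and N9-C8 is a new bond. C4-C8 drops to a single bond, and C1-N9 drops to a single bond. The product has a four-membered ring of N9, C8, C4 and C1, with the amino groups on C8 and C4. At the saddle point the reacting atoms form a ring of four atoms.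

So what do you want to know? How high does this saddle point stand above the two molecules, and how far does that number differ from level to level?

The saddle point and the minima on both sides were optimised at B3LYP-D3(BJ)/def2-SVP, the geometry's own level. Every other level you meet here is a single point on those structures. One convention first: barriers are counted from the separated molecules; unless something else is named they are given in electronic energy, in the gas phase, at B3LYP-D3(BJ)/def2-SVP. For this step the calculation gives a 47.2 kcal/mol barrier in electronic energy above the separated molecules at B3LYP-D3(BJ)/def2-SVP in the gas phase.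

Now take the other levels one at a time, and begin with B3LYP/def2-SVP. Here you get a 54.7 kcal/mol barrier in electronic energy above the separated molecules at B3LYP/def2-SVP//B3LYP-D3(BJ)/def2-SVP in the gas phase. What is the shift? Going from B3LYP-D3(BJ)/def2-SVP to B3LYP/def2-SVP//B3LYP-D3(BJ)/def2-SVP, in electronic energy in the gas phase, raises the barrier, counted from the separated molecules, by 7.5 kcal/mol.

Next comes a 50.8 kcal/mol barrier in electronic energy above the separated molecules at M06-2X/def2-TZVP//B3LYP-D3(BJ)/def2-SVP in the gas phase. Set it against the geometry's own level: going from B3LYP-D3(BJ)/def2-SVP to M06-2X/def2-TZVP//B3LYP-D3(BJ)/def2-SVP, in electronic energy in the gas phase, raises the barrier, counted from the separated molecules, by 3.7 kcal/mol.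

And the remaining level? You find a 49.9 kcal/mol barrier in electronic energy above the separated molecules at ωB97M-V/def2-TZVP//B3LYP-D3(BJ)/def2-SVP in the gas phase. For this one, going from B3LYP-D3(BJ)/def2-SVP to ωB97M-V/def2-TZVP//B3LYP-D3(BJ)/def2-SVP, in electronic energy in the gas phase, raises the barrier, counted from the separated molecules, by 2.8 kcal/mol.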